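In `[H]/N=[C:9](\C[CH:5]=[C:1](N)N)[NH2:3]>>[H]/N=[C:9]1\C[C@@H:5]1[C:1](N)(N)[NH2:3]`, which bonds change, and what margin do I keep on a further step of this sort?

Start with the bonds: C9-C5 and C1-N3 have to form, and C9-N3 has to break. In this step, as in every member of its class, a carbon-carbon bond forms, a carbon-nitrogen bond forms, a carbon-nitrogen bond breaks and a carbon-carbon double bond becomes a single bond; the members are steps that start from one molecule, all from two public data sets and recomputed here. Membership goes by the changing bonds and by which of them share an atom, not by what else the molecule bears; the largest member has 10 non-hydrogen atoms.

The reactant is an open chain of four carbon atoms with no ring. At one end stands C9, which bears N3 as an amino group and a second nitrogen as an imine group, and that imine nitrogen carries one hydrogen. A methylene carbon joins C9 to C5. C5 carries one hydrogen and is double-bonded to C1, and C1, at the other end of the chain, bears two amino groups. The reacting atoms C9, C5, C1 and N3 make up a ring of four atoms at the saddle point. C1-C5 drops to a single bond. The product holds a new ring of three carbon atoms: C9, C5 and the methylene carbon. C9 in that ring bears the imine group, C5 bears one hydrogen and C1, and C1, outside the ring, bears three amino groups, N3 among them. C5 is a stereocentre as drawn.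

In this class one molecule passes through the saddle point; level, geometries and harmonic frequencies: B3LYP-D3(BJ)/def2-SVP, gas phase; both barriers count from the minimum at the reactant end of the path. The energy that vibrations keep at absolute zero, the zero-point energy, differs between starting point and saddle point: that difference is added to the electronic barrier. This step's barrier goes from 80.2 kcal/mol in electronic energy to 78.5 kcal/mol with zero-point energy: by -1.7 kcal/mol. Among 180 steps of this class the correction runs from -3.8 kcal/mol to -1.2 kcal/mol in four cases of five, with -2.0 kcal/mol as its median; the step told here lies inside that range. A margin of 1.8 kcal/mol around the electronic barrier less 2.0 kcal/mol took in at least four in five of these steps: keep it for a further step. What the median correction gives here, 78.2 kcal/mol, misses the computed 78.5 kcal/mol by 0.3 kcal/mol: inside the margin.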